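Which bonds have to be made and broken, and between which labelled atoms, in `C[SiH:9](C)[C:1](C1CCCC1)=[O:8]>>C[SiH:9](C)[O:8][C:1]C1CCCC1`?

The step drawn here, read from left to right, is a 1,2-shift of silicon from carbon to oxygen in an acylsilane.

Si9-O8 forms and Si9-C1 breaks. Silicon passes from C1 to O8, the two atoms of the carbonyl group. C1-O8, drawn double on the left, drops to a single bond on the right.

What sits at the reacting atoms in the molecule on the left? C1 is a carbonyl carbon with three partners: O8, Si9 and one carbon of a ring. The ring is a saturated carbocycle of five carbons. Si9 bears two methyl groups and one hydrogen beside its bond to C1.

What does the molecule on the right look like at the same atoms? C1 is a carbene carbon, drawn with two bonds, one to O8 and one to the ring carbon, and with no hydrogen. O8 links Si9 and C1 by two single bonds. Neither molecule carries a formal charge.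

No structure was relaxed in a solvent model: each such model acts on the gas-phase geometries as they are; barriers are told in electronic energy, at B3LYP-D3(BJ)/def2-SVP; a barrier is counted from the reactant at its lowest located minimum.

In the gas phase this step's barrier is 37.4 kcal/mol; in a conductor-like polarizable continuum model of acetonitrile it is 38.9 kcal/mol, a shift of +1.5 kcal/mol with the change of medium.

Looking at all 105 counted steps of this class, the median of the shifts is +1.0 kcal/mol, and +0.2 kcal/mol to +1.7 kcal/mol is the span of eight in ten; this step belongs to those counted and lies within that span.

If a further step of this class is in question, to get the barrier in the conductor-like model of acetonitrile, add 1.0 kcal/mol to the one in the gas phase; the margin on that is 0.8 kcal/mol, the farthest that the span runs from its median; the margin tells how well the one medium's barrier can stand in for the other's, nothing on the continuum model's accuracy; at 0.8 kcal/mol the margin is over half of the median's 1.0 kcal/mol: the rule says which way the barrier shifts rather than how far.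

This step's barrier by the rule is 37.4 kcal/mol plus 1.0 kcal/mol, which is 38.4 kcal/mol, while the conductor-like model of acetonitrile gives 38.9 kcal/mol, and that leaves 0.5 kcal/mol, inside the margin; with nothing added the gap would be 1.5 kcal/mol. This step's gas-phase barrier is better taken from ωB97M-V/def2-TZVP, which on the same geometries gives 30.2 kcal/mol.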